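`Fc1ccc([N:2]=[N+:8]=[N-:1])cc1.CC(=O)O[CH:7]=[CH2:9]`

On the azide, N2 bears a fluorophenyl ring, N8 stands in the middle of the nitrogen chain with a formal positive charge, and N1 is the terminal nitrogen with a formal negative charge. On the alkene, C7 bears the acetoxy group through its oxygen, and C9 is a bare methylene end, joined to C7 by a double bond. The reaction as drawn is `Fc1ccc([N:2]=[N+:8]=[N-:1])cc1.CC(=O)O[CH:7]=[CH2:9]>>CC(=O)O[C@@H:7]1[N:2](c2ccc(F)cc2)[N:8]=[N:1][CH2:9]1`.

The step drawn here, read from left to right, is a 1,3-dipolar cycloaddition of an azide to an alkene.

Two bonds form, N2-C7 and N1-C9, and a five-membered ring closes on C7, N2, N8, N1 and C9. C7-C9 drops to a single bond, and so does N2-N8. In the product the acetoxy group and the fluorophenyl ring stand on neighbouring ring atoms, C7 and N2.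

How high is the barrier to this ring closure? From which zero is it counted, what do other levels make of the same structures, and what does a continuum solvent do to it?

Energies come in here, and here the level is ωB97M-V/def2-TZVP//B3LYP-D3(BJ)/def2-SVP in the gas phase, energies are told in electronic energy and a barrier is measured from the separated molecules, save where something else is named. The calculation gives the step a 16.8 kcal/mol barrier at ωB97M-V/def2-TZVP//B3LYP-D3(BJ)/def2-SVP in the gas phase, in electronic energy, above the separated molecules.

Is that the only way to quote it? The two partners also form a complex, a minimum at the reactant end of the path. The same saddle point then carries a 23.3 kcal/mol barrier at ωB97M-V/def2-TZVP//B3LYP-D3(BJ)/def2-SVP in the gas phase, in electronic energy, above the complex of the two partners.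

How far apart do the two zeros lie for the structures as optimised? Counted from the complex of the two partners the barrier in electronic energy at B3LYP-D3(BJ)/def2-SVP in the gas phase is 8.3 kcal/mol higher than counted from the separated molecules. The depth of the complex is no sharp number here: in a double-zeta basis close partners borrow each other's basis functions, and that lowers both the complex and the transition state by a few kcal/mol against the separated molecules.

What do other levels make of these structures? One set of structures, the saddle point and the minima on both sides as optimised at B3LYP-D3(BJ)/def2-SVP, gives a barrier in electronic energy above the separated molecules in the gas phase of 10.5 kcal/mol at B3LYP-D3(BJ)/def2-SVP, 8.3 kcal/mol at B3LYP-D3(BJ)/6-31G(d), 14.6 kcal/mol at B3LYP-D3(BJ)/def2-TZVP, 13.9 kcal/mol at PBE0-D3(BJ)/def2-TZVP and 16.8 kcal/mol at ωB97M-V/def2-TZVP. Each level also has its shift against the level of the geometry. With B3LYP-D3(BJ)/def2-SVP as the reference, B3LYP-D3(BJ)/6-31G(d)//B3LYP-D3(BJ)/def2-SVP gives a barrier, counted from the separated molecules, that is 2.2 kcal/mol lower, in electronic energy in the gas phase. Likewise, with B3LYP-D3(BJ)/def2-SVP as the reference, B3LYP-D3(BJ)/def2-TZVP//B3LYP-D3(BJ)/def2-SVP gives a barrier, counted from the separated molecules, that is 4.1 kcal/mol higher, in electronic energy in the gas phase. In the same way, with B3LYP-D3(BJ)/def2-SVP as the reference, PBE0-D3(BJ)/def2-TZVP//B3LYP-D3(BJ)/def2-SVP gives a barrier, counted from the separated molecules, that is 3.4 kcal/mol higher, in electronic energy in the gas phase.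

Does a continuum solvent model move the barrier? The calculation tries four of them, two for each of two solvents. The barrier, counted from the separated molecules, rises by 1.6 kcal/mol on the way from the gas phase into a conductor-like polarizable continuum model of acetonitrile, at B3LYP-D3(BJ)/def2-SVP, in electronic energy. For the same solvent, the barrier, counted from the separated molecules, moves by 0.0 kcal/mol on the way from the gas phase into the SMD (solvation model based on density) continuum model of acetonitrile, at B3LYP-D3(BJ)/def2-SVP, in electronic energy: the two values count as about the same. The second solvent comes next, and the barrier, counted from the separated molecules, moves by 0.9 kcal/mol on the way from the gas phase into a conductor-like polarizable continuum model of toluene, at B3LYP-D3(BJ)/def2-SVP, in electronic energy: the two values count as about the same. Last, the barrier, counted from the separated molecules, moves by 0.2 kcal/mol on the way from the gas phase into the SMD (solvation model based on density) continuum model of toluene, at B3LYP-D3(BJ)/def2-SVP, in electronic energy: the two values count as about the same.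

Where does the step lead?

The step has a -22.9 kcal/mol reaction energy at B3LYP-D3(BJ)/def2-SVP in the gas phase, in electronic energy, between the minima at the two ends of the path.

The ring closure shows a -28.0 kcal/mol reaction energy at ωB97M-V/def2-TZVP//B3LYP-D3(BJ)/def2-SVP in the gas phase, in electronic energy, between the minima at the two ends of the path.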